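Bonds to be made in `COC(=O)C[C:6]#[N+:7][S-:9].CO[CH:8]=[CH2:1]>>COC(=O)C[C:6]1=[N:7][S:9][C@@H:8](OC)[CH2:1]1`: C6-C1 and S9-C8. The step drawn here, read from left to right, is a 1,3-dipolar cycloaddition of a nitrile sulfide to an alkene.

Note to self: read `COC(=O)C[C:6]#[N+:7][S-:9]` as a chain of three atoms, C6, N7 and S9. C6 is triple-bonded to N7, N7 carries the formal plus charge and S9 the formal minus charge. C6 also holds a methylene carbon, and that carbon leads on to the methyl ester group. The other species, `[CH2:1]=[CH:8]OC`, has C8 and C1 joined by a double bond, with the methoxy group on C8 and C1 as the bare methylene end.

In `COC(=O)C[C:6]1=[N:7][S:9][C@@H:8](OC)[CH2:1]1` the two ends of the chain are tied to the two ends of the alkene: C6 to C1 and S9 to C8. The drawing fixes which end goes where, and the carbon with the methoxy group sits on sulfur. The drawn product holds a five-membered ring. C1-C8 drops to a single bond. C6-N7 is drawn triple on the left and double on the right. C8 ends up with four different neighbours: sulfur, oxygen, C1 and a hydrogen. No hydrogen moves in this step, and the ester group and the methoxy group keep their bonds as drawn.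

Energies need a convention from here on: unless something else is named, an energy here is an electronic energy at B3LYP-D3(BJ)/def2-SVP in the gas phase, and a barrier is counted from the complex of the two partners. Bond orders need one as well: the bond orders are of Wiberg's kind, in the IAO basis.

The atoms to watch along the path are C6, C1, S9 and C8. At 2% of the stretch of the path in which the bonds change the electronic energy at B3LYP-D3(BJ)/def2-SVP in the gas phase is 8.6 kcal/mol above the complex of the two partners, with C6-C1 at 2.61 Å (bond order 0.07), S9-C8 at 3.22 Å (0.05).

Where does the transition state lie? The transition state comes at 23% of the stretch of the path in which the bonds change. Judged by how far the bond changes have come, the transition state is early.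

How high is the climb? The calculation gives a barrier in electronic energy above the complex of the two partners at B3LYP-D3(BJ)/def2-SVP in the gas phase that comes to 11.8 kcal/mol. Beside it stands a barrier in electronic energy above the complex of the two partners at ωB97M-V/def2-TZVP//B3LYP-D3(BJ)/def2-SVP in the gas phase that comes to 15.2 kcal/mol.

Do C6-C1 and S9-C8 change together or one after the other? Along the path C6-C1 changes before S9-C8. C6-C1 reaches half of its change at 33% of the stretch of the path in which the bonds change, and S9-C8 reaches half of its change at 51% of that stretch. Along the path the bonds change in one stage.

Next, C6-C1 and S9-C8 once more. At 50% of the stretch of the path in which the bonds change the electronic energy at B3LYP-D3(BJ)/def2-SVP in the gas phase is 0.7 kcal/mol below the complex of the two partners, with C6-C1 at 1.68 Å (bond order 0.81), S9-C8 at 2.85 Å (0.46). At 50% of that stretch the path is not yet at its end: the energy there lies 34.4 kcal/mol above the minimum at the product end of the path. The calculation gives a reaction energy of -35.1 kcal/mol in electronic energy between the minima at the two ends of the path at B3LYP-D3(BJ)/def2-SVP in the gas phase. B3LYP-D3(BJ)/def2-SVP puts this step's reaction energy too high: on the same geometries ωB97M-V/def2-TZVP gives -45.0 kcal/mol.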